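In `C[C:3](C)=[S+:6][O-:7].Fc1cccc([C:4]#[CH:8])c1>>C[C:3]1(C)[S:6][O:7][C:4](c2cccc(F)c2)=[CH:8]1`, the reacting carbon C3 of the molecule on the left carries two methyl groups and a double bond to S6, and S6 carries O7; S6 bears a formal positive charge and O7 a formal negative charge. In the alkyne, C4 carries a meta-fluorophenyl ring, whereas the terminal C8 carries a hydrogen atom. The labels on the product side show C3 joined to C8 and O7 joined to C4, so two bonds form, C3-C8 and O7-C4. C3-S6 drops to a single bond, and C8-C4, a triple bond on the left, is drawn as a double bond in the product. As drawn, from left to right, this step is a 1,3-dipolar cycloaddition of a sulfine (a thiocarbonyl oxide) to an alkyne. At the saddle point the reacting atoms C3, S6, O7, C4 and C8 form a ring of five atoms. That saddle point and the minima on both sides were optimised at B3LYP-D3(BJ)/def2-SVP, and each further level named below is a single point on those structures. How high is the barrier of this step, and what reaction energy goes with it? How far do these numbers differ from one level to the next?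

The level is B3LYP-D3(BJ)/def2-SVP in the gas phase, the energies are given in electronic energy and a barrier is counted from the separated molecules, unless something else is named. For this step the calculation gives a barrier of 13.2 kcal/mol at B3LYP-D3(BJ)/def2-SVP in the gas phase, in electronic energy, above the separated molecules. Beside it stands a -60.0 kcal/mol reaction energy at B3LYP-D3(BJ)/def2-SVP in the gas phase, in electronic energy, between the separate, relaxed molecules of the two sides.

The next level keeps the functional of the optimisation and has another basis set. Here the step has a barrier of 19.7 kcal/mol at B3LYP-D3(BJ)/def2-TZVP//B3LYP-D3(BJ)/def2-SVP in the gas phase, in electronic energy, above the separated molecules. The reaction carries a -41.6 kcal/mol reaction energy at B3LYP-D3(BJ)/def2-TZVP//B3LYP-D3(BJ)/def2-SVP in the gas phase, in electronic energy, between the separate, relaxed molecules of the two sides. Set against B3LYP-D3(BJ)/def2-SVP, B3LYP-D3(BJ)/def2-TZVP//B3LYP-D3(BJ)/def2-SVP raises the barrier, counted from the separated molecules, by 6.5 kcal/mol; both barriers are in electronic energy in the gas phase.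

Then the basis set stays and the functional is another one. This single point yields a barrier of 23.9 kcal/mol at M06-2X/def2-TZVP//B3LYP-D3(BJ)/def2-SVP in the gas phase, in electronic energy, above the separated molecules. For the reaction it yields a -48.0 kcal/mol reaction energy at M06-2X/def2-TZVP//B3LYP-D3(BJ)/def2-SVP in the gas phase, in electronic energy, between the separate, relaxed molecules of the two sides. Set against B3LYP-D3(BJ)/def2-SVP, M06-2X/def2-TZVP//B3LYP-D3(BJ)/def2-SVP raises the barrier, counted from the separated molecules, by 10.7 kcal/mol; both barriers are in electronic energy in the gas phase.

The remaining level has a functional and a basis set of its own. The step now comes out with a barrier of 20.7 kcal/mol at ωB97X-D/6-311+G(d,p)//B3LYP-D3(BJ)/def2-SVP in the gas phase, in electronic energy, above the separated molecules. The reaction comes out with a -56.1 kcal/mol reaction energy at ωB97X-D/6-311+G(d,p)//B3LYP-D3(BJ)/def2-SVP in the gas phase, in electronic energy, between the separate, relaxed molecules of the two sides. Set against B3LYP-D3(BJ)/def2-SVP, ωB97X-D/6-311+G(d,p)//B3LYP-D3(BJ)/def2-SVP raises the barrier, counted from the separated molecules, by 7.5 kcal/mol; both barriers are in electronic energy in the gas phase.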